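A: In `C/[N:7]=[CH:9]/[CH:8]=[C:6](/c1ccc([N+](=O)[O-])cc1)[O:4][C:2](C)=O>>C[N:7](/[CH:9]=[CH:8]\[C:6](c1ccc([N+](=O)[O-])cc1)=[O:4])[C:2](C)=O`, N7-C2 forms and O4-C2 breaks.

B: So C2 changes partners. What does it carry with it?

A: Its methyl group and its carbonyl oxygen. C2 is the carbon of an acetyl group, and that group starts on O4 and ends on N7.

B: The product has a ketone at C6 and an amide at N7. What happens to the chain between O4 and N7?

A: Read it along the atoms. In the reactant, N7 is doubly bonded to C9, C9 singly to C8, C8 doubly to C6, and C6 singly to O4. In the product, each of those four links has swapped. N7-C9 drops to a single bond, C9-C8 rises to a double bond, C8-C6 drops to a single bond, and C6-O4 rises to a double bond.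

B: That makes one bond formed, one broken and four changing order. Do the substituents take part?

A: The methyl group stays on N7 and the nitrophenyl group stays on C6. Neither group's bond stands among those that change.

B: Is a second molecule involved?

A: Every atom of the reactant is in the product, and the two are isomers. The acetyl group passes from one end of the chain to the other within one molecule.

B: How do the double bonds stand as drawn?

A: C9 and O4 stand on the same side of the C8-C6 double bond in the reactant. In the product, N7 and C6 stand on the same side of the C9-C8 double bond.

B: How high is the saddle point of that transfer?

A: No structure was relaxed in a solvent: each number there rests on single points at the gas-phase geometries and is set against the gas phase; energies are electronic, at B3LYP-D3(BJ)/def2-SVP, the barrier counted from the minimum at the reactant end of the path; 0.5 kcal/mol or less counts as about the same. The calculation gives the transfer of the acetyl group from O4 to N7 a barrier of 7.4 kcal/mol in the gas phase.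

B: That is the saddle point with N7-C2 forming and O4-C2 breaking?

A: Acetonitrile lowers the barrier by 1.8 kcal/mol in the conductor-like model and lowers it by 2.0 kcal/mol in SMD. Toluene lowers the barrier by 1.0 kcal/mol in the conductor-like model and lowers it by 1.2 kcal/mol in SMD. Of the two solvents in the conductor-like model, acetonitrile gives the lower barrier, by 0.8 kcal/mol.

B: Now the atoms of the step.

A: Charges are IAO charges.

B: The labelled atoms as drawn are the nitrogen N7, the acetyl carbon C2, the oxygen O4 and the chain carbons C6, C8 and C9; at them N7-C2 forms, O4-C2 breaks, and C9-C8, C6-O4, N7-C9 and C8-C6 change order.

A: Signs aside, the labelled atoms bear about as much charge at the transition state as at the reactant end of the path. Of every 100 steps computed alike whose labelled atoms bear about as much charge, signs aside, at the transition state, acetonitrile in the conductor-like model lowers the barrier in 46, leaves it about the same in 36 and raises it in 18: this step is one of the 46 with the lower barrier; in SMD acetonitrile lowers this step's barrier.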